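In `CC(C)[S@@:6]([CH2:2][CH:5]=[CH2:1])=[O:9]>>CC(C)[S:6][O:9][CH2:1][CH:5]=[CH2:2]`, C1-O9 has to form and C2-S6 has to break. The reactant is an allyl sulfoxide. Its sulfur, S6, is drawn with a defined configuration and carries the oxygen O9, an isopropyl group and the allyl chain. That chain runs from the methylene carbon C2 through C5, which bears one hydrogen, to the terminal methylene carbon C1, with the double bond between C5 and C1. The isopropyl group is the one carbon group on S6 besides C2, and no group other than hydrogen sits on C1, C2 or C5. At the transition state S6, C2, C5, C1 and O9 form a ring of five atoms. Along the path, C1-C5 drops to a single bond, C5-C2 rises to a double bond and S6-O9 drops to a single bond. The product is an allyl sulfenate ester: O9 now links S6 to C1, S6 bears O9 and the isopropyl group, and C2 is the new terminal methylene carbon of the double bond.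

A card (the numbers of one class's reactions, counted together) of this reaction's class rests on 32 reactions that we have computed ourselves; each is, as drawn, a [2,3]-sigmatropic rearrangement of an allylic sulfoxide or selenoxide (the Mislow-Evans type); all of them start from allyl methyl sulfoxide, an allyl methyl sulfoxide with a group on the middle carbon, an (E) group on the far end carbon or two methyl groups on the far end carbon of the allyl part, or a sulfoxide with an unsubstituted allyl group and a carbon group other than methyl on sulfur; they have 6 to 11 non-hydrogen atoms in all. The setting: electronic energy, ωB97M-V/def2-TZVP//B3LYP-D3(BJ)/def2-SVP, the gas phase; a barrier is measured from the minimum at the reactant end of the path. The card's median barrier is 25.6 kcal/mol, and eight of ten of its barriers lie between 23.8 kcal/mol and 28.6 kcal/mol. Estimating each member by the median of all the others gives a mean absolute error of 1.6 kcal/mol, and 75% of the members come out within two kcal/mol. This reaction's own estimate, made without it, is 25.6 kcal/mol. Calculated, this reaction's barrier is 25.7 kcal/mol. That lies inside the span of the card's middle eight tenths. The estimate came out 0.1 kcal/mol too low, a miss smaller than the card's mean error of 1.6 kcal/mol. At the saddle point, C1-O9: between 2.02 Å and 2.12 Å in eight of ten of the card's reactions, 2.07 Å by the card's estimate, 2.09 Å in the calculation; C2-S6: between 2.42 Å and 2.54 Å in eight of ten of the card's reactions, 2.49 Å by the card's estimate, 2.48 Å in the calculation.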